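`[BH3-:6][NH3+:9].C/[CH:3]=[N:2]/C`

The question is what replacing the methyl group on C3 of the imine by a 3,5-difluorophenyl ring does to the barrier of the double hydrogen transfer from `[BH3-:6][NH3+:9]`.

The structures as drawn give the setting. The imine `C/[CH:3]=[N:2]/C` has a methyl group on C3 and a methyl group on N2, while the imine `C/[N:2]=[CH:3]/c1cc(F)cc(F)c1` has the 3,5-difluorophenyl ring on C3 and the same methyl group on N2. The group that varies stands directly on C3, an atom that gains a bond. The molecule `[BH3-:6][NH3+:9]` brings two hydrogens: H6 on B6 and H9 on N9. H6-C3 and H9-N2 form, B6-H6 and H9-N9 break, and C3-N2 drops to a single bond. The products are `BN` with the amine `CCNC` or the amine `CNCc1cc(F)cc(F)c1`.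

The forecaster reasoned that two fluorine atoms in the meta positions would withdraw electron density from C3 and make that carbon more receptive to the incoming hydride. It thought that the ring could also spread developing charge by conjugation. The forecaster argued that a methyl group would release electron density onto C3 and offer no such help. It judged that the conjugation of the aryl imine would be retained in the transition state. The forecaster concluded that the 3,5-difluorophenyl imine would have the lower barrier. It also guessed a size for the gap between the two members.

The level is ωB97M-V/def2-TZVP//B3LYP-D3(BJ)/def2-SVP in the gas phase and the energies are given in electronic energy, unless something else is named; a barrier is counted from the separated molecules. Concerning the order of the two members, the blind forecast that the 3,5-difluorophenyl member would have the lower barrier does not hold: the barrier in electronic energy above the separated molecules at ωB97M-V/def2-TZVP//B3LYP-D3(BJ)/def2-SVP in the gas phase for the methyl member, 12.7 kcal/mol, is lower than that for the 3,5-difluorophenyl member, 14.0 kcal/mol. As for the margin, the blind forecast of 3.0 kcal/mol for the gap by which the 3,5-difluorophenyl member would lie below the other, both barriers taken in electronic energy above the separated molecules at ωB97M-V/def2-TZVP//B3LYP-D3(BJ)/def2-SVP in the gas phase, came out 4.3 kcal/mol too large. In the calculation, the barrier in electronic energy above the separated molecules at ωB97M-V/def2-TZVP//B3LYP-D3(BJ)/def2-SVP in the gas phase of the 3,5-difluorophenyl member lies 1.3 kcal/mol above that of the methyl member.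

For the transition states, by bond order is meant the Wiberg bond order in the IAO basis, by charge the IAO charge, at B3LYP-D3(BJ)/def2-SVP. Start at C3, the atom that carries the change and receives H6. B6-H6 and H6-C3 are about equally far along at the transition state of the methyl member. The other hydrogen, H9, moves between N9 and N2. At the transition state of the methyl member, H9-N9 and H9-N2 are about equally far along, and H9-N9 and H9-N2 are about equally far along at the transition state of the 3,5-difluorophenyl member. Along the path as a whole, the transition state is early in both members. Set side by side, the two members are about the same in the mean share of their change in bond order that the four forming and breaking bonds have made, the charge on H9, the charge on N9, the charge on B6, the charge on H6, the charge on N2 and the synchronicity, all at the transition state. The atom bearing the group remains: the structures at the saddle point show C3 with a charge of 0.08 e at the transition state of the methyl member and C3 with a charge of 0.06 e at the transition state of the 3,5-difluorophenyl member.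

Where the step ends, the reaction energy in electronic energy between the separate, relaxed molecules of the two sides at ωB97M-V/def2-TZVP//B3LYP-D3(BJ)/def2-SVP in the gas phase for the methyl member, -26.8 kcal/mol, and that for the 3,5-difluorophenyl member, -26.2 kcal/mol, are about the same. Finally, the barrier in electronic energy above the separated molecules at B3LYP-D3(BJ)/def2-SVP in the gas phase for the methyl member, 5.2 kcal/mol, is lower than that for the 3,5-difluorophenyl member, 6.9 kcal/mol.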